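`COC(=O)[CH:3]=[N+:2]=[N-:1].COC[C:6]#[C:7]C`

In the ring of five atoms where the bonds change, what does a methoxycarbonyl group on C3 do?

Let us walk round that ring atom by atom: C3, N2, N1, C7, C6. The reaction as drawn for the methoxycarbonyl member is `COC(=O)[CH:3]=[N+:2]=[N-:1].COC[C:6]#[C:7]C>>COC[C:6]1=[C:7](C)[N:1]=[N:2][C@@H:3]1C(=O)OC`. The alkyne `C[C:7]#[C:6]COC` stays the same in both members; the hydrogen member takes `[CH2:3]=[N+:2]=[N-:1]` as its other reactant, and the methoxycarbonyl member takes `COC(=O)[CH:3]=[N+:2]=[N-:1]`. Compare those two and you find one change: a hydrogen on C3 has given way to the methoxycarbonyl group. C3-C6 forms, N1-C7 forms and the ring closes, while C3-N2 drops to a single bond and C6-C7 drops to a double bond. The group stands directly on C3, an atom that gains a bond.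

That leaves some plain questions. How high is the barrier in each member? How far has each new bond come at the transition state, and what charge sits on the reacting atoms?

Begin with the barrier. Unless something else is named, an energy here is an electronic energy at ωB97M-V/def2-TZVP on geometries from B3LYP-D3(BJ)/def2-SVP in the gas phase and a barrier is counted from the separated molecules. For this pair, going from the hydrogen member to the methoxycarbonyl member raises the barrier in electronic energy above the separated molecules at ωB97M-V/def2-TZVP//B3LYP-D3(BJ)/def2-SVP in the gas phase by 3.4 kcal/mol, from 16.4 kcal/mol to 19.8 kcal/mol.

Now look inside each transition state. The bond orders are of Wiberg's kind, in the IAO basis and the charges are IAO charges, at B3LYP-D3(BJ)/def2-SVP. The group stands on C3, and the bond to ask about is C3-C6, and then N1-C7. At the transition state of the methoxycarbonyl member, C3-C6 and N1-C7 are about equally far along. How evenly do the bonds change in each member? The synchronicity at the transition state of the hydrogen member, 0.85, is smaller than that at the transition state of the methoxycarbonyl member, 0.95. Several other measures can be read across the pair: the two members are about the same in the mean share of their change in bond order that the two forming bonds have made, the charge on C6 and the charge on C7, all at the transition state. Where on the path do these saddle points stand? The transition state is early in both members. And where does the step end? In the calculation, the reaction energy in electronic energy between the separate, relaxed molecules of the two sides at ωB97M-V/def2-TZVP//B3LYP-D3(BJ)/def2-SVP in the gas phase for the hydrogen member, -57.3 kcal/mol, is lower than that for the methoxycarbonyl member, -50.2 kcal/mol.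

The computed charges begin at C3, the atom that carries the group: the charge on C3 at the transition state of the methoxycarbonyl member, -0.18 e, is more positive than that at the transition state of the hydrogen member, -0.28 e. On N1, which bonds to C7 in the same step, the charge on N1 at the transition state of the methoxycarbonyl member, -0.06 e, is more positive than that at the transition state of the hydrogen member, -0.11 e.

Does the charge on N1 go along with the barrier here?

In this pair the lower barrier in electronic energy above the separated molecules at ωB97M-V/def2-TZVP//B3LYP-D3(BJ)/def2-SVP in the gas phase goes with the more negative charge on N1 at the transition state.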